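`C[CH:3]=[N+:2]=[N-:8].CS[C:1](C)=[CH2:6]`

Reaction notes, for later. The ring to keep in mind has five atoms: C3, N2, N8, C6 and C1. Three of them come from one molecule, two from the other. As drawn: `C[CH:3]=[N+:2]=[N-:8].CS[C:1](C)=[CH2:6]>>CS[C@@:1]1(C)[C@H:3](C)[N:2]=[N:8][CH2:6]1`. The step drawn here, read from left to right, is a 1,3-dipolar cycloaddition of a diazo compound to an alkene.

The left partner, `C[CH:3]=[N+:2]=[N-:8]`: C3 carries a methyl group and one hydrogen and is joined to N2, the central nitrogen with the formal plus charge. N8 is the terminal nitrogen with the formal minus charge. The right partner, `[CH2:6]=[C:1](C)SC`: C1 carries a methyl group and a sulfur with its own methyl group, and it is double-bonded to C6, a methylene end. Now read across to `CS[C@:1]1(C)[CH2:6][N:8]=[N:2][C@H:3]1C`. Two bonds form, C3-C1 and N8-C6. C3-N2 drops to a single bond, and C1-C6 drops to a single bond. The formal charges on N2 and N8 are gone in the drawn ring, and C1 and C3 are neighbours in it, each keeping its groups.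

Before any numbers, the conventions. Unless something else is named, an energy here is an electronic energy at B3LYP-D3(BJ)/def2-SVP in the gas phase and a barrier is counted from the complex of the two partners. Bond orders are Wiberg bond orders in the IAO basis.

Still open: where the transition state lies on the path, how high it stands, and in what order the two new bonds change. Walk the path from the reactant end, with an eye on the pairs C3, C1 and N8, C6. In the calculation, at 25% of the stretch of the path in which the bonds change, the electronic energy at B3LYP-D3(BJ)/def2-SVP in the gas phase is 13.8 kcal/mol above the complex of the two partners, with C3-C1 at 2.51 Å (bond order 0.14), N8-C6 at 2.39 Å (0.15).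

Where does the transition state lie? The transition state comes at 44% of the stretch of the path in which the bonds change. How far have the bond changes come there? Judged by how far the bond changes have come at the transition state, 35% on average (under 40% early, over 60% late), the transition state is early; the per cent of the stretch says where it lies on the way, which is another measure.

How high does the transition state stand? The calculation finds a barrier that comes to 17.3 kcal/mol in electronic energy above the complex of the two partners at B3LYP-D3(BJ)/def2-SVP in the gas phase. Beside it stands a barrier that comes to 19.4 kcal/mol in electronic energy above the complex of the two partners at ωB97M-V/def2-TZVP//B3LYP-D3(BJ)/def2-SVP in the gas phase.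

Now the two new bonds. Do C3-C1 and N8-C6 change together or one after the other? Along the path C3-C1 and N8-C6 change together. Along the path the bonds change in one stage. At the transition state itself, which has come further, C3-C1 or N8-C6? C3-C1 and N8-C6 are about equally far along at the transition state. And where does each reach the midpoint of its change? C3-C1 reaches half of its change at 54% of the stretch of the path in which the bonds change, and N8-C6 reaches half of its change at 55% of that stretch.

Next stop for C3-C1 and N8-C6 along the computed path: at 98% of the stretch of the path in which the bonds change, the electronic energy at B3LYP-D3(BJ)/def2-SVP in the gas phase is 18.5 kcal/mol below the complex of the two partners, with C3-C1 at 1.68 Å (bond order 0.91), N8-C6 at 1.62 Å (0.92). The path goes on beyond the point at 98% of that stretch: the energy there is still 8.8 kcal/mol above the minimum at the product end of the path. The step has a -27.3 kcal/mol reaction energy in electronic energy between the minima at the two ends of the path at B3LYP-D3(BJ)/def2-SVP in the gas phase. B3LYP-D3(BJ)/def2-SVP puts this step's reaction energy too high: on the same geometries ωB97M-V/def2-TZVP gives -35.1 kcal/mol.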